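Let us start with what sits on the atoms that will react. In `C/[CH:9]=[N+:7]1/CCC(=O)[N-:1]1`, C9 carries a methyl group and one hydrogen and is double-bonded to N7. N7 bears the formal positive charge and belongs to a five-membered ring. Its ring neighbour N1 bears the formal negative charge and is attached to the carbonyl group of that ring. In `C[N:3]=[CH2:5]`, N3 carries a methyl group, and C5 is a methylene end, double-bonded to N3.

Now the whole step on the board: `C/[CH:9]=[N+:7]1/CCC(=O)[N-:1]1.C[N:3]=[CH2:5]>>C[C@H:9]1[N:7]2CCC(=O)[N:1]2[CH2:5][N:3]1C`. The step drawn here, read from left to right, is a 1,3-dipolar cycloaddition of an azomethine imine to an imine.

Two bonds form, C9-N3 and N1-C5. C9-N7 drops to a single bond, and N3-C5 drops to a single bond as well. In the product as drawn, C9, N7, N1, C5 and N3 make up a new five-membered ring, and the old ring is still there beside it.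

The saddle point we have is the exo one, and it was optimised, like the minima on both sides, at B3LYP-D3(BJ)/def2-SVP. Two questions are open on the board. How high is the barrier at this geometry's own level? And how far does that number differ when we take this set of structures to other levels?

The setting, unless another is named: electronic energy, B3LYP-D3(BJ)/def2-SVP, the gas phase, with a barrier measured from the separated molecules. For the climb to the saddle point, the calculation has a barrier that comes to 12.3 kcal/mol in electronic energy above the separated molecules at B3LYP-D3(BJ)/def2-SVP in the gas phase. For the step as a whole, we write down a reaction energy that comes to -30.6 kcal/mol in electronic energy between the separate, relaxed molecules of the two sides at B3LYP-D3(BJ)/def2-SVP in the gas phase.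

Next comes a larger basis set on the board, with single points on those structures. The climb now comes out as a barrier that comes to 17.3 kcal/mol in electronic energy above the separated molecules at B3LYP-D3(BJ)/def2-TZVP//B3LYP-D3(BJ)/def2-SVP in the gas phase. Beside it we put a reaction energy that comes to -22.0 kcal/mol in electronic energy between the separate, relaxed molecules of the two sides at B3LYP-D3(BJ)/def2-TZVP//B3LYP-D3(BJ)/def2-SVP in the gas phase. Let us write the shift out as well: with B3LYP-D3(BJ)/def2-SVP as the reference, B3LYP-D3(BJ)/def2-TZVP//B3LYP-D3(BJ)/def2-SVP gives a barrier, counted from the separated molecules, that is 5.0 kcal/mol higher, in electronic energy in the gas phase.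

One more round of single points remains on that set of structures, with its own functional and its own basis set. Here the climb is a barrier that comes to 15.8 kcal/mol in electronic energy above the separated molecules at ωB97X-D/6-311+G(d,p)//B3LYP-D3(BJ)/def2-SVP in the gas phase. For the step as a whole, this column holds a reaction energy that comes to -32.6 kcal/mol in electronic energy between the separate, relaxed molecules of the two sides at ωB97X-D/6-311+G(d,p)//B3LYP-D3(BJ)/def2-SVP in the gas phase. The last entry on the board is the shift for this level: with B3LYP-D3(BJ)/def2-SVP as the reference, ωB97X-D/6-311+G(d,p)//B3LYP-D3(BJ)/def2-SVP gives a barrier, counted from the separated molecules, that is 3.5 kcal/mol higher, in electronic energy in the gas phase.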